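`[N-:4]=[N+:6]=[O:1].C/[CH:9]=[CH:7]/CC#N>>C[C@H:9]1[N:4]=[N:6][O:1][C@@H:7]1CC#N`

`[N-:4]=[N+:6]=[O:1].C/[CH:9]=[CH:7]/OC(F)(F)F>>C[C@@H:9]1[N:4]=[N:6][O:1][C@H:7]1OC(F)(F)F`

Taken from left to right as drawn, each of the two reactions is a 1,3-dipolar cycloaddition of nitrous oxide to an alkene.

The single change between the two reactions is the group on C7: a cyanomethyl group in the cyanomethyl member, a trifluoromethoxy group in the trifluoromethoxy member. On the left-hand side of each reaction stand two molecules: nitrous oxide, with the atom chain N4, N6, O1, and an alkene whose double bond C7-C9 carries a methyl group on C9 and the varied group on C7. On the right-hand side stands one neutral molecule, a five-membered ring of O1, N6, N4, C9 and C7. Two new bonds are present there, O1-C7 and N4-C9. O1-N6 drops to a single bond, and C7-C9 drops to a single bond. The formal charges on N4 and N6 are gone from the right-hand side. On both sides the varied group sits directly on C7, an atom of the new bond O1-C7: on an alkene carbon at the left, on a ring carbon at the right. In the cyanomethyl member a methylene carbon is bonded to C7 and bears the cyano group. In the trifluoromethoxy member an oxygen atom separate from O1 is bonded to C7 and bears the trifluoromethyl group.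

A difference of 1.0 kcal/mol or less is too close to call; above that, the lower reaction energy is the more negative or less positive one; neither the kind of energy nor the medium changes: each number is an electronic reaction energy in the gas phase; the structures of reactants and products were optimised once, at B3LYP-D3(BJ)/def2-SVP, and both levels use them; a reaction energy is, for both members, the difference between the separate, relaxed molecules of the two sides, left-hand side subtracted from right-hand side.

For the reaction energy at M06-2X/def2-TZVP the calculation returns -11.0 kcal/mol for the cyanomethyl member and -14.4 kcal/mol for the trifluoromethoxy member: the trifluoromethoxy member is lower in reaction energy by 3.4 kcal/mol.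

At ωB97M-V/def2-TZVP the reaction energy of the cyanomethyl member is -13.2 kcal/mol and that of the trifluoromethoxy member -17.1 kcal/mol; the trifluoromethoxy member's reaction energy is the lower of the two, by 3.9 kcal/mol.

Subtracting the cyanomethyl member's reaction energy from the trifluoromethoxy member's gives the energy of a formal exchange: the trifluoromethoxy member's reaction forwards, the cyanomethyl member's backwards.

Between M06-2X/def2-TZVP and ωB97M-V/def2-TZVP the shifts in reaction energy are -2.2 kcal/mol for the cyanomethyl member, -2.7 kcal/mol for the trifluoromethoxy member; the difference between the two changes by 0.5 kcal/mol, from -3.4 kcal/mol to -3.9 kcal/mol.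

For 245 counted pairs from 216 reactions of the class, signs aside, the median is 2.2 kcal/mol for a reaction energy's shift and 0.2 kcal/mol for a difference's change, and 0.5 kcal/mol bounds the change in eight pairs out of ten; a lower member is named at M06-2X/def2-TZVP in 173 pairs; at ωB97M-V/def2-TZVP that member stays lower in 167, gives way in none, and the call is too close in 6; the pairs counted for the class include this pair.

In the case of one more pair from this class, carry the difference at M06-2X/def2-TZVP over unchanged; eight times out of ten the difference at ωB97M-V/def2-TZVP lies within 0.5 kcal/mol of that; the ranking is kept in 167 of 173 ranked pairs; single reaction energies are shifted at least twice as much, 2.2 kcal/mol against 0.2 kcal/mol in the median; the 0.5 kcal/mol reflects how the differences scatter, not how accurate either level is.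

This pair: a change of 0.5 kcal/mol in the difference, within the 0.5 kcal/mol that covers eight pairs in ten; and the trifluoromethoxy member keeps the lower reaction energy from M06-2X/def2-TZVP to ωB97M-V/def2-TZVP.

How often such an estimate holds was counted on some computed cases of the class; for further cases it may hold less often.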